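I begin with what is drawn. The amino member is `N[O:2][CH2:4][O:8][CH3:9]`, the methyl member is `C[O:2][CH2:4][O:8][CH3:9]`. Both hold a chain of two oxygens around the methylene carbon C4, with the methyl carbon C9 on O8. The one thing that varies is the group on O2: an amino group here, a methyl group there. O2 is itself a reacting atom. The varied group sits directly on an atom that gives up one bond and takes on another.

Now the bonds. C9-O2 forms. C9-O8 breaks. C4-O2 breaks. The products are formaldehyde, `[CH2:4]=[O:8]`, and either `[CH3:9][O:2]N` or `C[O:2][CH3:9]`. The reacting atoms O2, C4, O8 and C9 make a ring of four atoms at the saddle point. I commit to that and go on.

What would the nitrogen do? The forecaster reasoned that the lone pair on nitrogen should weaken the bond from O2 to C4 in the reactant. It reasoned that an oxygen next to nitrogen would carry a developing negative charge with more comfort than an ether oxygen. It thought that the neighbouring lone pair should also make O2 a more willing nucleophile toward the methyl carbon. The methyl member was expected to have none of this help. The forecaster concluded that the amino member should have the lower barrier, by a moderate margin.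

I need energies now, and their convention: energies are given in electronic energy at B3LYP-D3/TZVP in the gas phase, unless something else is named, and a barrier is counted from the reactant as the data set optimised it on its own. The energies are the RGD1 data set's own, at B3LYP-D3/TZVP; the set assigned each saddle point to its reaction with a trained classifier and reports no path followed from any of them at a DFT level; bond orders and charges are ours, at B3LYP-D3(BJ)/def2-SVP on the data set's geometries.

On which member stands where: the blind forecast that the amino member would have the lower barrier holds: the barrier in electronic energy at B3LYP-D3/TZVP in the gas phase (above the reactant as the data set optimised it on its own) for the amino member, 70.6 kcal/mol, is lower than that for the methyl member, 74.5 kcal/mol. For the pair side by side, the calculation gives that the barrier in electronic energy at B3LYP-D3/TZVP in the gas phase (above the reactant as the data set optimised it on its own) of the amino member lies 3.9 kcal/mol below that of the methyl member.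

Next I look at the two saddle points. A word on the quantities: the charges are IAO charges and the bond orders are of Wiberg's kind, in the IAO basis, at B3LYP-D3(BJ)/def2-SVP on the data set's geometries. The group stands on O2. I ask about the charge there, and the calculation gives that the charge on O2 at the transition state of the amino member, -0.25 e, is more positive than that at the transition state of the methyl member, -0.31 e. The partner that O2 takes on is C9, where the charge on C9 at the transition state of the amino member, -0.21 e, is more negative than that at the transition state of the methyl member, -0.18 e.

Then the two breaking bonds. In the calculation, at the transition state of the amino member, C9-O8 is further along than C4-O2. Likewise, C9-O8 is further along than C4-O2 at the transition state of the methyl member. On the position of each saddle point: the transition state is central in both members. For the rest of the reacting atoms and bonds, the two members are about the same in the share of its change in bond order that C9-O2 has made, the share of its change in bond order that C9-O8 has made, the share of its change in bond order that C4-O2 has made, the charge on O8 and the charge on C4, all at the transition state.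

What about the product side? The calculation gives that the reaction energy in electronic energy at B3LYP-D3/TZVP in the gas phase (between the molecules of the two sides, each as the data set optimised it on its own) for the methyl member, 15.2 kcal/mol, is lower than that for the amino member, 16.3 kcal/mol.

That leaves the size of the gap between the two barriers: the blind forecast of 3.0 kcal/mol for the gap by which the amino member would lie below the other, both barriers taken in electronic energy at B3LYP-D3/TZVP in the gas phase (above the reactant as the data set optimised it on its own), came out 0.9 kcal/mol too small, which counts as a hit.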